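What could the forecaster see, and what not? It saw the drawn structures, the list of bonds that change, the method and the medium. It saw no number. I put myself in the same seat and read the drawing.

The reactant is `[CH:1](=[O:9])[CH2:4][CH2:7][OH:8]`. C1 is the aldehyde carbon. It carries H1 and O9, and it is bonded to C4. C4 is bonded to C7, and C7 carries the hydroxyl oxygen O8. The product side holds three molecules: `[C-:1]#[O+:9]`, `[CH2:7]=[CH2:4]` and `[OH2:8]`. I tick off the bonds. O8-H1 forms. C1-H1 breaks. O8-C7 breaks. C4-C1 breaks. C7-C4 rises to a double bond, and C1-O9 rises to a triple bond. The reacting atoms are H1, C1, C4, C7 and O8, so they close a ring of five atoms at the saddle point. That much the drawing gives me.

Now the forecaster's reasoning. The forecaster reasoned that three strong single bonds would have to be given up in one motion. It thought that a ring of five centres should be poorly aligned for a hydrogen shift. On those two grounds the forecaster expected a very high barrier for a thermal closed-shell step. The forecaster judged that the bonds lost should outweigh the bonds won. From that it inferred that the transition state should be late. The forecaster therefore expected O8-C7 to be stretched beyond a normal single bond at the saddle point. It also expected O8-H1 to have closed up close to its final value.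

I commit to that picture and turn to the calculation. Geometry comes before anything else. In the reactant I find O8-C7 at 1.43 Å in the reactant as the data set optimised it and C1-H1 at 1.12 Å. The saddle point of the calculation shows 1.21 Å for O8-H1 and 1.40 Å for C1-H1 and 1.92 Å for O8-C7 and 1.92 Å for C4-C1 at the transition state. On the product side the calculation gives O8-H1 at 0.98 Å in the products as the data set optimised them together.

Next question: how far has each bond come? I need a definition for that: by bond order is meant the Wiberg bond order in the IAO basis, by charge the IAO charge, at B3LYP-D3(BJ)/def2-SVP on the data set's geometries. For the two bonds to H1, O8-H1 stands at 52% of its change in bond order at the transition state, and C1-H1 stands at 50% of its change in bond order. For the two bonds of the heavy atoms, O8-C7 stands at 51% of its change in bond order, and C4-C1 stands at 44% of its change in bond order. Over the whole set, the four forming and breaking bonds have made 49% of their change in bond order on average. For the bond that becomes the alkene the calculation gives a bond order of 1.32 for C7-C4. For the bond that becomes carbon monoxide it gives a bond order of 2.15 for C1-O9.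

Now the energies. The convention has to be fixed: barriers are counted from the reactant as the data set optimised it; unless something else is named they are given in electronic energy, in the gas phase, at B97-D3/def2-mSVP. The energies at B97-D3/def2-mSVP are those of the data set of Grambow, Pattanaik and Green; the set checked that the motion of the imaginary mode fits the bonds that change and reports no path followed down from the saddle point; bond orders, charges and any energy named at B3LYP-D3(BJ)/def2-SVP are ours, on the data set's geometries. For the climb the calculation gives a barrier of 59.6 kcal/mol in electronic energy at B97-D3/def2-mSVP in the gas phase (above the reactant as the data set optimised it). Between the two sides it gives a reaction energy of 18.0 kcal/mol in electronic energy at B97-D3/def2-mSVP in the gas phase (between the two sides as the data set optimised them). For the way back it gives a 41.6 kcal/mol reverse barrier in electronic energy at B97-D3/def2-mSVP in the gas phase (above the products as the data set optimised them together, as one complex). Our own energy on the same geometries is a barrier of 69.2 kcal/mol in electronic energy at B3LYP-D3(BJ)/def2-SVP//B97-D3/def2-mSVP in the gas phase (above the reactant as the data set optimised it).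

I go through the guesses one at a time. On the height of the barrier: the blind forecast of 66.0 kcal/mol for the barrier in electronic energy at B97-D3/def2-mSVP in the gas phase (above the reactant as the data set optimised it) came out 6.4 kcal/mol too high. On the place of the saddle point between the two sides: the blind forecast that the transition state would be late does not hold: the saddle point is central. On the new bond to H1: the blind forecast of 1.25 Å for O8-H1 at the transition state came out 0.04 Å too long, which counts as a hit. On the carbon-oxygen bond that is given up: the forecast of 2.05 Å for O8-C7 came out 0.13 Å too long, which counts as a hit.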